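`CC/[CH:7]=[N+:3](/C)[O-:9].CC[C:6]#[C:2]C>>CC[C@@H:7]1[N:3](C)[O:9][C:6](CC)=[C:2]1C`

`CC(=O)/[CH:7]=[N+:3](/C)[O-:9].CC[C:6]#[C:2]C>>CC[C:6]1=[C:2](C)[C@@H:7](C(C)=O)[N:3](C)[O:9]1`

The two reactions shown share their class: either one, taken from left to right as drawn, is a 1,3-dipolar cycloaddition of a nitrone to an alkyne.

The single change between the two structures is the group on C7: an ethyl group in the ethyl member, an acetyl group in the acetyl member. On the left-hand side of each reaction stand two molecules. One is the nitrone, in which C7 is double-bonded to N3, N3 bears a methyl group and a positive formal charge, and O9, bonded to N3, bears a negative formal charge. The other is the alkyne, with the triple bond C2-C6, a methyl group on C2 and an ethyl group on C6. On the right-hand side of each reaction stands one neutral molecule with a five-membered ring, running from C7 through N3, O9, C6 and C2 back to C7. In both members the right-hand side has two bonds that the left-hand side lacks: C7-C2 and O9-C6. C7-N3 drops to a single bond, C2-C6 is a double bond on the right-hand side, and the formal charges on N3 and O9 are gone. No bond is lost between any two atoms. The changed group is bonded directly to C7 on each side: on the left-hand side to the carbon of C7-N3, on the right-hand side to the ring carbon joining N3 and C2. It stands on an atom whose bonds change.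

A difference of 1.0 kcal/mol or less is too close to call; above that, the lower reaction energy is the more negative or less positive one; for both members the reaction energy is taken between the separate, relaxed molecules of the two sides, right-hand side less left-hand side; neither the kind of energy nor the medium changes: each number is an electronic reaction energy in the gas phase; at neither level is a structure relaxed again: reactants and products stand as optimised at B3LYP-D3(BJ)/def2-SVP.

For the reaction energy at M06-2X/def2-TZVP the calculation returns -45.1 kcal/mol for the ethyl member and -46.8 kcal/mol for the acetyl member, so that the acetyl member lies 1.7 kcal/mol lower.

The reaction energies at ωB97M-V/def2-TZVP are -48.7 kcal/mol (the ethyl member) and -50.4 kcal/mol (the acetyl member); the acetyl member's reaction energy is the lower of the two, by 1.7 kcal/mol.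

Run the acetyl member's reaction forwards and the ethyl member's backwards, on paper: the energy of that exchange is the acetyl member's reaction energy less the ethyl member's.

As the level changes, the ethyl member's reaction energy shifts by -3.6 kcal/mol, the acetyl member's by -3.6 kcal/mol: the difference stays at -1.7 kcal/mol, the same to the tenth.

For 293 pairs from 297 reactions of the class, this change of level shifts a reaction energy by 2.7 kcal/mol and the difference within a pair by 0.3 kcal/mol, median sizes; in eight pairs out of ten the difference changes by at most 0.6 kcal/mol; 196 pairs can be ranked at M06-2X/def2-TZVP, and at ωB97M-V/def2-TZVP the ranking is unchanged in 183, reversed in none and lost, as too close, in 13; that count includes this pair.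

If the pair is a new one of this class, estimate the difference at ωB97M-V/def2-TZVP by the one at M06-2X/def2-TZVP; eight times out of ten the two lie within 0.6 kcal/mol; the ranking is kept in 183 of 196 ranked pairs; one reaction energy alone shifts by 2.7 kcal/mol in the median, at least double the 0.3 kcal/mol of a difference; agreement between the two settings is counted; the accuracy of either level is a separate matter.

The rule holds exactly here: the difference is the same to the tenth at both settings; the ranking is the same both times: the acetyl member lies lower at M06-2X/def2-TZVP and at ωB97M-V/def2-TZVP.

How often such an estimate holds was counted on some computed cases of the class; for further cases it may hold less often.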